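`O=[N+]([O-])c1ccc(-c2cc[c:5](-[c:9]3[n:3][o:8][c:4](=O)[o:1]3)cc2)cc1>>O=[C:4]=[O:8].O=[N+]([O-])c1ccc(-c2cc[c:5]([N:3]=[C:9]=[O:1])cc2)cc1`

`O=[c:4]1[o:8][n:3][c:9](-[c:5]2ccc(-c3ccco3)cc2)[o:1]1>>O=[C:4]=[O:8].c1coc(-c2cc[c:5]([N:3]=[C:9]=[O:1])cc2)c1`

The two reactions shown share their class: either one, taken from left to right as drawn, is a loss of carbon dioxide from a dioxazolone to an isocyanate (the Lossen type).

Single change between the two structures: the 4-nitrophenyl member carries a 4-nitrophenyl group where the 2-furyl member carries a 2-furyl group. Each labelled atom appears in both reactions.

Left-hand side of each reaction: one molecule, with a five-membered ring of C9, N3, O8, C4 and O1, a carbonyl oxygen outside the ring on C4, and C9 joined to C5 of a benzene ring. Right-hand side: two molecules. One is carbon dioxide, holding C4 and O8. The other is the isocyanate, where C5 carries N3, N3 is bonded to C9, and C9 is bonded to O1.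

Bonds, same for both reactions: C5-N3 forms. C5-C9, N3-O8 and C4-O1 break, so the five-membered ring is open on the right. C9-O1 rises to a double bond, and so does O8-C4.

Where the changed group sits, on both sides: on the benzene ring that holds C5, at the carbon para to C5. Three ring bonds separate that carbon from C5. On the left, C5 bears the five-membered ring; on the right, it bears N3. The group stands on none of the atoms whose bonds change and next to none of them.

Lower means more negative or less positive, and a lower member is named only where the two differ by more than 1.0 kcal/mol; the four reaction energies are computed at B3LYP-D3(BJ)/def2-SVP for the gas phase; one definition serves both members: right-hand side less left-hand side, taken between the separate, relaxed molecules of the two sides; structures are not part of the comparison: reactants and products are those of B3LYP-D3(BJ)/def2-SVP, and so are the harmonic frequencies; each free energy is that of ideal gases at 1 atm and 298.15 K; one molecule ends as two in both reactions: translation and rotation are gained at the cost of vibration, a gain of entropy that the free energy counts and the electronic energy does not.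

In electronic energy, -41.6 kcal/mol is computed as the reaction energy of the 4-nitrophenyl member, -40.3 kcal/mol as that of the 2-furyl member: the 4-nitrophenyl member is lower in reaction energy by 1.3 kcal/mol.

In free energy the reaction energy of the 4-nitrophenyl member is -55.6 kcal/mol and that of the 2-furyl member -54.5 kcal/mol: a difference of 1.1 kcal/mol, and the 4-nitrophenyl member lies lower.

On paper, the 2-furyl member's reaction forwards and the 4-nitrophenyl member's backwards add up to an exchange, whose energy is the 2-furyl member's reaction energy less the 4-nitrophenyl member's.

As the kind of energy changes, the 4-nitrophenyl member's reaction energy shifts by -14.0 kcal/mol, the 2-furyl member's by -14.2 kcal/mol; the difference reads +1.3 kcal/mol in electronic energy and +1.1 kcal/mol in free energy and so changes by 0.2 kcal/mol.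

For this class the count runs over 269 pairs, which draw on 190 reactions: signs aside, the median is 14.1 kcal/mol for a reaction energy's shift and 0.3 kcal/mol for a difference's change, and 0.6 kcal/mol bounds the change in eight pairs out of ten; of 104 pairs with a lower member in electronic energy, that member is still the lower in free energy in 93, the other one in none, and the call is too close in 11; that count includes this pair.

Looking ahead to the next pair of this class, estimate the difference in free energy by the one in electronic energy; eight times out of ten the two lie within 0.6 kcal/mol; the ranking is kept in 93 of 104 ranked pairs; the 0.3 kcal/mol of a difference compares with 14.1 kcal/mol for a reaction energy on its own: at least double; the counts compare one setting with the other and give no verdict on the harmonic treatment.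

This pair's own difference changes by 0.2 kcal/mol between the two settings, within the rule's 0.6 kcal/mol; in electronic energy as in free energy, the lower reaction energy belongs to the 4-nitrophenyl member.

How often such an estimate holds was counted on some computed cases of the class; for further cases it may hold less often.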